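`C[C@H:1]1[CH:9]=[C:5](C2CC2)[CH2:7][C:6](=O)[O:2]1`

I start with what sits on the ring. C1 carries a methyl group and is bonded to the ring oxygen O2 and to C9. C9 is doubly bonded to C5. C5 carries a cyclopropyl group. C7 is a methylene between C5 and the carbonyl carbon C6. C6 closes the ring back to O2. That makes a six-membered ring, and the ester group is part of it. Here is the reaction as drawn: `C[C@H:1]1[CH:9]=[C:5](C2CC2)[CH2:7][C:6](=O)[O:2]1>>C/[CH:1]=[CH:9]/[C:5](C1CC1)=[CH2:7].O=[C:6]=[O:2]`.

As drawn, from left to right, this step is a retro-hetero-Diels-Alder loss of carbon dioxide from a 3,6-dihydro-2-pyranone to a diene.

Now I read off the bonds. C7-C6 breaks. C1-O2 breaks. C6 leaves with both of its oxygens as carbon dioxide, and O2-C6 rises to a double bond. In the chain that stays behind, C7-C5 rises to a double bond, C9-C1 rises to a double bond, and C5-C9 drops to a single bond. The methyl group stays on C1. The cyclopropyl group stays on C5. I have the bookkeeping, so I move on.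

What should happen along the way? The forecaster reasoned that the electrons would shift around the ring as one array and that the step should run in one stage through a single transition state. The two breaking bonds were not expected to behave alike. The forecaster reasoned that a growing electron deficiency at C1 would draw help from the methyl group and the allylic system. It thought that C7-C6 would get less of such help. So it expected C1-O2 to run ahead of C7-C6. The forecaster judged that the step would be roughly thermoneutral in electronic energy, and it concluded that the transition state should sit central on the path. The forecaster reasoned that this loss of carbon dioxide should need considerable heating. The forecaster guessed a figure for the barrier from that.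

I need a scale before I walk the path. Unless something else is named, an energy here is an electronic energy at B3LYP-D3(BJ)/def2-SVP in the gas phase, and a barrier is counted from the minimum at the reactant end of the path. I will also follow the two breaking bonds by their order as well as their length. Bond orders are Wiberg bond orders in the IAO basis.

I begin at the reactant side of the stretch. The atoms to watch are C1, O2, C7 and C6. At 1% of the stretch of the path in which the bonds change the electronic energy at B3LYP-D3(BJ)/def2-SVP in the gas phase is 11.5 kcal/mol above the minimum at the reactant end of the path, with C7-C6 at 1.52 Å (bond order 0.94), C1-O2 at 1.59 Å (0.82).

I commit to these two bonds as my markers and go to the top. Where does the transition state lie? The transition state comes at 50% of the stretch of the path in which the bonds change. The blind forecast that the transition state would be central holds: judged by how far the bond changes have come, the transition state is central.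

Next comes the height of that saddle point. The climb comes out as a barrier of 30.5 kcal/mol in electronic energy above the minimum at the reactant end of the path at B3LYP-D3(BJ)/def2-SVP in the gas phase. Beside it stands a barrier of 36.1 kcal/mol in electronic energy above the minimum at the reactant end of the path at ωB97M-V/def2-TZVP//B3LYP-D3(BJ)/def2-SVP in the gas phase. The blind forecast of 42.0 kcal/mol for the barrier in electronic energy above the minimum at the reactant end of the path at B3LYP-D3(BJ)/def2-SVP in the gas phase lies 11.5 kcal/mol over the calculated value.

That settles the height. Now I ask about the sequence. Do the two bonds change together or one after the other? The blind forecast that C1-O2 would change before C7-C6 along the path holds: along the path C1-O2 changes before C7-C6. I put a position on each bond. C1-O2 is half changed at 34% of the stretch of the path in which the bonds change. C7-C6 is half changed at 67% of that stretch. I check the saddle point itself as well. At the transition state, C1-O2 is further along than C7-C6.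

And the shape of the whole path? The blind forecast that the path would run in one stage holds: along the path the bonds change in one stage.

One more look remains. Over the top, I go to the product side of the stretch and read C7-C6 and C1-O2 once more. At 99% of the stretch of the path in which the bonds change the electronic energy at B3LYP-D3(BJ)/def2-SVP in the gas phase is 15.2 kcal/mol above the minimum at the reactant end of the path, with C7-C6 at 2.41 Å (bond order 0.08), C1-O2 at 2.59 Å (0.02). The point at 99% of that stretch is not the path's end: its energy stands 13.7 kcal/mol above the minimum at the product end of the path. The calculation gives a reaction energy of 1.5 kcal/mol in electronic energy between the minima at the two ends of the path at B3LYP-D3(BJ)/def2-SVP in the gas phase.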